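What becomes of this ring in the step, and what margin should I keep on the barrier of a further step like it?

Start with the drawing, `N[c:4]1[nH][n:8][cH:6][c:9]1O>>N[C:4]12N[N:8]1[CH:6]=[C:9]2O`, and read the groups off it: an amino group sits on C4, a hydroxyl group sits on the neighbouring C9, C6 carries one hydrogen, and N8 carries none. The bonds that change in this step: a carbon-nitrogen bond forms, an aromatic carbon-carbon bond becomes a double bond, an aromatic carbon-carbon bond becomes a single bond, two aromatic carbon-nitrogen bonds become single bonds and an aromatic nitrogen-nitrogen bond becomes a single bond; the members of its class, steps that start from one molecule, drawn from two public data sets and recomputed here, share this pattern. Of a structure only the changing bonds, and which of them have an atom in common, decide on membership; 10 non-hydrogen atoms is the largest member's size.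

The reactant is a pyrazole, a five-membered aromatic ring with two adjacent nitrogens: N8 and a nitrogen that bears a hydrogen. That second nitrogen lies between C4 and N8 on one side of the ring, and C9 and C6 lie between them on the other. C4 and N8 share no bond in the reactant. The step joins these two atoms of one molecule: C4-N8 forms. C4-C9 drops to a single bond, C9-C6 rises to a double bond, and C6-N8 drops to a single bond. The product is a fused bicycle whose new bond is shared by a three-membered ring and a four-membered ring. C4 now bears four non-hydrogen neighbours: the amino nitrogen, both ring nitrogens and C9. N8 now has three ring bonds, and the new double bond carries the hydroxyl group on C9 and the hydrogen on C6.

Measured from the minimum at the reactant end of the path, the two barriers share one level, B3LYP-D3(BJ)/def2-SVP, which also gave geometries and harmonic frequencies; the gas counts as ideal, 1 atm, 298.15 K; in this class one molecule passes through the saddle point. The Gibbs free energy of activation is the electronic barrier plus the changes in zero-point energy and thermal enthalpy, plus the entropy term, which is minus the temperature times the change in entropy. -1.7 kcal/mol: that is the correction of this step, whose barrier is 93.9 kcal/mol in electronic energy and 92.2 kcal/mol in free energy. Among 54 steps of this class the correction runs from -3.5 kcal/mol to -1.8 kcal/mol in four cases of five, with -2.9 kcal/mol as its median; the step told here lies over that range. An estimate for a further step of the class: its electronic barrier with 2.9 kcal/mol taken off, give or take 1.1 kcal/mol; at least four counted steps in five bear that out. Applied here the rule yields 91.0 kcal/mol, the calculation 92.2 kcal/mol; that leaves 1.2 kcal/mol, which is outside the margin.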